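`[CuH:1]<-1(<-[CH:3](CNc2nc(N)c(C(=O)c3ccc(Cl)cc3)s2)=[CH2:4]1)<-[C]1N(c2c(cc(C)cc2C)C)CCN1c1c(C)cc(C)cc1C`

The organic partner in your question is an allyl amine, held side-on on Cu1 through C3 and C4. Here is the step, start on the left and end on the right: `[CuH:1]<-1(<-[CH:3](CNc2nc(N)c(C(=O)c3ccc(Cl)cc3)s2)=[CH2:4]1)<-[C]1N(c2c(cc(C)cc2C)C)CCN1c1c(C)cc(C)cc1C>>[Cu:1]([CH2:4][CH2:3]CNc1sc(c(n1)N)C(c1ccc(Cl)cc1)=O)<-[C]1N(CCN1c1c(cc(cc1C)C)C)c1c(C)cc(C)cc1C`. Let us read it together, one part at a time. The amine nitrogen carries an aromatic ring of sulfur, nitrogen and carbon, and that ring bears an amino group and a para-chlorobenzoyl group. None of those groups takes part in the change we are following.

What else sits on the metal? H1 is attached to Cu1 as well, and that gives us our moving atom. In the starting complex Cu1 holds a dimesityl imidazolidinylidene carbene. Now compare the two sides of the drawing, and you can name the event. What happens here is the shift of a hydride from copper to the inner carbon of a bound alkene. Which atoms take part? As the drawing has it, C3-H1 forms while Cu1-H1 and Cu1-C3 break. On the right, Cu1 holds C4 alone, as an alkyl copper with the same carbene, and C3 sits in the chain with two hydrogens.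

Where does this step begin? This is a single step of the cycle, from a complex treated as already formed. Who chose C4 as the carbon that keeps the copper? The direction of addition was fixed by the drawing and not found by the calculation, and the direction with Cu1 on C3 is not covered here. Could another part of the molecule react instead? No other reactive group of the molecule was examined. Before we read any shape, here is how the points were obtained. The coordinates and energies are those of OrbMol v2, which is a neural network potential; it was trained to reproduce ωB97M-V/def2-TZVPD, and geometries and energies carry a correction from a small network, which learned at that level from related steps but from none that leave copper on the end carbon. Which spin state applies? The complex was taken as a singlet throughout.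

Now follow the hydrogen. What happens on the copper side? Cu1-H1 passes from 1.56 Å in the reactant form to 1.61 Å at the saddle point. How far has H1 travelled toward its new partner? C3-H1 is 1.62 Å at the transition state. Has C3 let go of the metal at that stage? Cu1-C3 is 2.02 Å both in the reactant form and at the saddle point. What about the link between the alkene carbons? In the reactant form C3-C4 is 1.38 Å, at the saddle point 1.45 Å. And the product form? No bond lengths are quoted for the end, as too few were checked.

Last come the energies, and you need their footing. The measure is gas-phase electronic energy, from the starting form. On that footing, the step has an 11.8 kcal/mol barrier. The barrier comes from a single initial conformer. Where does the step finish? The end lies 21.6 kcal/mol below the start. What must you keep in mind when you read both figures? Zero-point energy is left out of the electronic energies, and a hydrogen moves in this step.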